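`C[C:5](C)=[C:4]=O.C[C:1]#[C:6]c1ccco1>>C[C:5]1(C)[C:4](=O)[C:6](c2ccco2)=[C:1]1C`

`C[C:5](C)=[C:4]=O.CO[C:6]#[C:1]C>>CO[C:6]1=[C:1](C)[C:5](C)(C)[C:4]1=O`

Each of the two reactions drawn here, read from left to right, is a [2+2] cycloaddition of a ketene with an alkyne to a cyclobutenone.

Both reactions use the same ketene and the same labelled reacting atoms. In the 2-furyl member and in the methoxy member alike, the ketene is dimethylketene: C4 is its central carbon, double-bonded to oxygen and to C5, and C5 carries two methyl groups. The alkyne of each member has a triple bond between C1 and C6, and C1 carries a methyl group. Two bonds form, C5-C1 and C4-C6, and no bond breaks. C5-C4 drops to a single bond, and C6-C1, triple in the alkyne, is drawn double in the product. The one group that is changed stands directly on C6, a reacting atom that gains a bond. In the 2-furyl member it is a five-membered furan ring, attached through the ring carbon next to the ring oxygen; in the methoxy member it is an oxygen atom carrying a methyl group, attached to C6 through that oxygen. Each product is a four-membered ring of C5, C4, C6 and C1, with a carbonyl group at C4, two methyl groups on C5, a methyl group on C1 and a ring double bond between C6 and C1, and the changed group remains on C6.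

A barrier means, for both members, the height above the separated molecules; one set of geometries, from the gas phase, serves both media; every barrier below is an electronic energy at B3LYP-D3(BJ)/def2-SVP; gaps of 1.0 kcal/mol or less are left uncalled.

In the gas phase, the 2-furyl member has a barrier of 19.1 kcal/mol and the methoxy member one of 14.6 kcal/mol; between the two lies a gap of 4.5 kcal/mol, the methoxy member being the lower.

The 2-furyl member's barrier stands at 16.9 kcal/mol and the methoxy member's at 13.7 kcal/mol in a conductor-like polarizable continuum model of acetonitrile; the gap is 3.2 kcal/mol, and the lower barrier is the methoxy member's.

The change from the gas phase to the conductor-like model of acetonitrile moves the 2-furyl member's barrier by -2.2 kcal/mol and the methoxy member's by -0.9 kcal/mol: the gap (the methoxy member's barrier less the 2-furyl member's) goes from -4.5 kcal/mol to -3.2 kcal/mol and so moves by 1.3 kcal/mol.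

Taking the counted pairs of the class together, 60 pairs of 53 reactions, barriers move by 1.7 kcal/mol in the median, gaps by 0.6 kcal/mol, each taken without its sign; in eight of ten pairs the gap moves by 1.4 kcal/mol at most; the order that is called in the gas phase, in 50 pairs, stands in the conductor-like model of acetonitrile in 45, is turned round in none and is too close to call in 5; this pair is one of those counted.

Turning to a further pair of the class, the gap in the conductor-like model of acetonitrile is estimated as the gap in the gas phase, plus or minus 1.4 kcal/mol in eight cases of ten; against a gap's 0.6 kcal/mol, a barrier's own median move is 1.7 kcal/mol: twice as much or more; these numbers leave aside how near the continuum model comes to the truth.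

With 1.3 kcal/mol, the move of this pair's gap lies within the allowance of 1.4 kcal/mol; and the order stands: the lower barrier is the methoxy member's in the gas phase and in the conductor-like model of acetonitrile.

How often such an estimate holds was counted on some computed cases of the class; for further cases it may hold less often.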